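`C[S@+:5]([CH2-:4])[CH2:8][CH2:3]c1cccc(Cl)c1`

Look at what stands on the reacting atoms, and start with the sulfur, S5. You see a sulfonium centre with a formal positive charge, and it carries three carbons: a methyl group, the methylene carbon C4 with a formal negative charge, and the methylene carbon C8 of a two-carbon chain. What stands next to C8? That is C3, a benzylic carbon: it bears H3, another hydrogen and a phenyl ring with chlorine meta to the chain. Here is the reaction as drawn: `C[S@+:5]([CH2-:4])[CH2:8][CH2:3]c1cccc(Cl)c1>>C[S:5][CH3:4].Clc1cccc([CH:3]=[CH2:8])c1`. As drawn, from left to right, this step is an alpha',beta elimination of a free sulfonium ylide over five centres, the ylide carbon taking the beta hydrogen, giving an alkene and a sulfide. Which bonds change? Take the hydrogen H3: the H3-C3 bond breaks and the new H3-C4 bond forms. Along the chain, the C8-S5 bond breaks, and C3-C8 rises to a double bond. What do you have in the end? Two neutral molecules: `C[S:5][CH3:4]`, the sulfide, where C4 is now a methyl group on S5, and `[CH2:8]=[CH:3]c1cccc(Cl)c1`, the alkene, where C3 bears the chlorophenyl ring and one hydrogen and C8 is a methylene end. Counted from the reactant at its lowest located minimum: electronic energies, gas phase, geometries from B3LYP-D3(BJ)/def2-SVP throughout. Between B3LYP/def2-SVP and B3LYP-D3(BJ)/def2-SVP this step's barrier moves by +0.2 kcal/mol: from 9.3 kcal/mol to 9.5 kcal/mol. The moves of 62 steps computed alike in its class have the median +0.2 kcal/mol; eight of ten of those steps lie between -0.9 kcal/mol and +0.8 kcal/mol: this step lies inside that span. In the median the class hardly moves, by +0.2 kcal/mol: what matters is the allowance; for a next step computed alike expect the barrier at B3LYP-D3(BJ)/def2-SVP within 1.1 kcal/mol of its barrier at B3LYP/def2-SVP plus the class's median: of the steps counted, eight of ten or more bear that out. Taken as it is, this step's barrier at B3LYP/def2-SVP misses the one at B3LYP-D3(BJ)/def2-SVP by 0.2 kcal/mol; once the median is added the distance is 0.0 kcal/mol (the sum: 9.5 kcal/mol): within the allowance. This step belongs to the 62 steps counted. On the same geometries the more reliable ωB97M-V/def2-TZVP gives this step a barrier of 17.0 kcal/mol.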